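Faced with `c1c(c(OC)ccc1)-c1c2cnc([c:1]([O-:3])c2ccc1)C(NCC1CC1)=O.c1cc(ccc1[CH2:8][Br:7])F>>c1c(ccc(F)c1)[CH2:8][O:3][c:1]1c(C(=O)NCC2CC2)ncc2c(-c3ccccc3OC)cccc12.[Br-:7]`, the forecaster judged the anion a poor nucleophile. The step is a halide displacement at carbon by an aryloxide. The substrate carries its negative charge on O3, which is bonded to C1 of the ring that also holds the carboxamide group. That ring is fused to a second six-membered ring, and the second ring bears a methoxyphenyl group. The carboxamide nitrogen carries a cyclopropylmethyl group. In the fluorobenzyl bromide, the methylene carbon C8 has two hydrogens and an aryl ring besides Br7. As drawn, O3-C8 forms and C8-Br7 breaks, and bromine leaves as the bromide anion.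

The forecaster reasoned that the charge on the oxygen would be spread into the electron-poor isoquinoline ring. The ring nitrogen and the neighbouring carboxamide group should stabilise that charge further. The amide hydrogen should also hold electron density back at O3. That hold should partly persist at the saddle point. The forecaster judged the other partner favourable. Bromide should be a good leaving group, and the benzylic position should help the transition state through overlap with the aromatic ring. The para fluorine should have little net effect. The forecaster concluded that the barrier would be higher than for a simple alkoxide. The forecaster pictured a fairly loose transition state at this benzylic centre. The carbon-bromine bond should be clearly stretched there, and the forming carbon-oxygen bond should stand well beyond its final length.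

The calculation speaks to the energy first. The geometries and energies were obtained with a neural network potential named OrbMol v2. Gas-phase electronic energy is meant, measured from the complex of the two partners, unless said otherwise. For this step the computation shows a barrier that comes to 16.7 kcal/mol. The blind guess of 15.0 kcal/mol for the barrier came out 1.7 kcal/mol too low. The path started from one starting conformer.

Then the bonds. Wiberg bond orders and charges were computed with GFN2-xTB. Around O3 and C8 the computed structure has O3-C8 with a bond order of 0.35 at the transition state, C8-Br7 with a bond order of 0.40 and C1-O3 with a bond order of 1.34. On charge, the substrate has given up charge at the saddle point, and the fluorobenzyl bromide has taken up charge at the saddle point.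

Next comes the bond that breaks. The optimised geometries give C8-Br7 measuring 1.99 Å at the start of the path and C8-Br7 at 2.58 Å in the transition state. The forecast of 2.37 Å for C8-Br7 lay 0.21 Å too short.

The bond that forms comes last. On this side, the computed structures have O3-C8 measuring 1.45 Å at the path's end and O3-C8 at 1.98 Å in the transition structure. The forecast of 2.02 Å for O3-C8 ended up 0.04 Å too long. The potential imitates ωB97M-V/def2-TZVPD.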